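The question is what barrier each of the two possible orientations has when `[O-]/[S+]=C/C1OCCO1` adds to `C#CC(F)(F)F`, and what the two transition states look like.

Start with the drawn structures. In `C1COC(/[CH:2]=[S+:7]/[O-:1])O1` the carbon C2 bears one hydrogen and a five-membered ring with two oxygens, and a double bond joins it to S7. S7 carries a formal positive charge and is bonded to O1, which carries a formal negative charge. In `FC(F)(F)[C:5]#[CH:9]` the carbon C5 bears the trifluoromethyl group and the carbon C9 bears only hydrogen, with a triple bond between them.

The atoms C2, S7 and O1 form a chain with two ends, and the triple bond has two ends as well. Each end of the chain can bond to either alkyne carbon, so two paths leave the same starting structures. On the substituted carbon at oxygen path, `C1COC(/[CH:2]=[S+:7]/[O-:1])O1.FC(F)(F)[C:5]#[CH:9]>>FC(F)(F)[C:5]1=[CH:9][C@H:2](C2OCCO2)[S:7][O:1]1`, C2-C9 and O1-C5 form, and the ring closes to `FC(F)(F)C1=C[C@H](C2OCCO2)SO1`. On the substituted carbon at carbon path, `C1COC(/[CH:2]=[S+:7]/[O-:1])O1.FC(F)(F)[C:5]#[CH:9]>>FC(F)(F)[C:5]1=[CH:9][O:1][S:7][C@H:2]1C1OCCO1`, C2-C5 and O1-C9 form, and the ring closes to `FC(F)(F)[C:5]1=[CH:9][O:1][S:7][C@H:2]1C1OCCO1`. On both paths C2-S7 drops to a single bond and the triple bond between C5 and C9 drops to a double bond. With O1 on C5, the trifluoromethyl group stands on the ring carbon bonded to oxygen. With C2 on C5, the trifluoromethyl group and the five-membered ring with two oxygens stand on neighbouring ring carbons.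

The forecaster reasoned that C2 would be the nucleophilic end of the chain. It thought that the trifluoromethyl group would pull electron density toward C5 and leave C9 as the electrophilic site. The forecaster argued that the large orbital lobes on C2 and C9 should then match. It reasoned that a bond from C2 to the bare C9 would keep the two substituents apart. The forecaster expected that the substituted carbon at oxygen path would have the lower barrier. It expected that a gap would separate the two barriers.

Energies are given in electronic energy at ωB97M-V/def2-TZVP//B3LYP-D3(BJ)/def2-SVP in the gas phase, unless something else is named, and a barrier is counted from the separated molecules. On the orientation, the blind forecast that the substituted carbon at oxygen path would have the lower barrier does not hold: the barrier in electronic energy above the separated molecules at ωB97M-V/def2-TZVP//B3LYP-D3(BJ)/def2-SVP in the gas phase on the substituted carbon at carbon path, 16.8 kcal/mol, is lower than that on the substituted carbon at oxygen path, 18.1 kcal/mol. The blind forecast of 3.5 kcal/mol for the gap by which the substituted carbon at oxygen path would lie below the other, both barriers taken in electronic energy above the separated molecules at ωB97M-V/def2-TZVP//B3LYP-D3(BJ)/def2-SVP in the gas phase, came out 4.8 kcal/mol too large.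

Set directly side by side, the substituted carbon at carbon path is favoured over the substituted carbon at oxygen path, of the paths computed, and the barrier in electronic energy above the separated molecules at ωB97M-V/def2-TZVP//B3LYP-D3(BJ)/def2-SVP in the gas phase of the substituted carbon at oxygen path lies 1.3 kcal/mol above that of the substituted carbon at carbon path. Each path runs on to its ring product, and the reaction energy in electronic energy between the separate, relaxed molecules of the two sides at ωB97M-V/def2-TZVP//B3LYP-D3(BJ)/def2-SVP in the gas phase on the substituted carbon at carbon path, -64.2 kcal/mol, is lower than that on the substituted carbon at oxygen path, -60.7 kcal/mol.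

What do the two transition states look like? By bond order is meant the Wiberg bond order in the IAO basis, by charge the IAO charge, at B3LYP-D3(BJ)/def2-SVP. On each path the reacting atoms C2, S7, O1, C5 and C9 form a ring of five atoms, and the transition state is early in both paths.

How evenly do the two new bonds come along on each path? The synchronicity at the transition state of the substituted carbon at oxygen path, 0.85, is smaller than that at the transition state of the substituted carbon at carbon path, 1.00. At the transition state of the substituted carbon at carbon path, O1-C9 and C2-C5 are about equally far along.

How do the forming bonds and the charges on the chain ends compare? The two paths are about the same in the mean share of their change in bond order that the two forming bonds have made, the charge on C2 and the charge on O1, all at the transition state.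

What differs between the paths stands on the alkyne carbons. The calculation places C5 with a charge of -0.16 e at the transition state of the substituted carbon at carbon path beside C9 with a charge of -0.06 e. On the other path stand C9 with a charge of -0.20 e at the transition state of the substituted carbon at oxygen path beside C5 with a charge of -0.03 e.

Beside the barriers above stands a second pair: the barrier in electronic energy above the separated molecules at B3LYP-D3(BJ)/def2-SVP in the gas phase on the substituted carbon at oxygen path, 7.7 kcal/mol, is higher than that on the substituted carbon at carbon path, 6.0 kcal/mol.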